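`Clc1ccccc1/[CH:3]=[CH:7]\[CH2:1][O:8][C:2]#[N:9]>>Clc1ccccc1[C@H:3]([N:9]=[C:2]=[O:8])[CH:7]=[CH2:1]`

`CC(C)O/[CH:3]=[CH:7]\[CH2:1][O:8][C:2]#[N:9]>>CC(C)O[C@@H:3]([CH:7]=[CH2:1])[N:9]=[C:2]=[O:8]`

The pair shown is made of two reactions of a single class: from left to right as drawn, a [3,3]-sigmatropic rearrangement of an allylic cyanate or thiocyanate to an isocyanate or isothiocyanate each time.

One change separates the two structures: the 2-chlorophenyl member has a 2-chlorophenyl group on C3 where the isopropoxy member has an isopropoxy group. Left-hand side in both members: an open-chain allylic cyanate, with C3 double-bonded to C7, C7 joined to the methylene carbon C1, C1 joined to O8, and O8 joined to C2, which is triple-bonded to N9. Right-hand side in both members: an isocyanate whose nitrogen N9 sits on C3, and C3 also carries a terminal vinyl group made of C7 and C1. Bond changes: N9-C3 forms and O8-C1 breaks. C1-C7 rises to a double bond, C7-C3 drops to a single bond, C2-O8 rises to a double bond, and N9-C2 is triple on the left-hand side and double on the right. Where the group sits: directly on C3, an atom whose bonds change, on both sides. On the left-hand side C3 is an alkene carbon; on the right-hand side it is a saturated carbon bearing the group, N9, C7 and one hydrogen. The 2-chlorophenyl group is attached through a ring carbon, with chlorine on the neighbouring ring carbon. The isopropoxy group is attached through its oxygen.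

Right-hand side less left-hand side, taken between the reactant and the product, each at its lowest located minimum: that is either member's reaction energy; gas phase and electronic energy are common to the four reaction energies; a difference of 1.0 kcal/mol or less is too close to call; above that, the lower reaction energy is the more negative or less positive one; reactants and products keep the structures optimised at B3LYP-D3(BJ)/def2-SVP, at whichever level their energy is computed. Taken at B3LYP/def2-SVP, the reaction energy is -27.0 kcal/mol in the 2-chlorophenyl member's case and -25.0 kcal/mol in the isopropoxy member's, so that the 2-chlorophenyl member lies 2.0 kcal/mol lower. The 2-chlorophenyl member has a reaction energy of -27.4 kcal/mol at B3LYP-D3(BJ)/def2-SVP, the isopropoxy member one of -25.0 kcal/mol: a difference of 2.4 kcal/mol, and the 2-chlorophenyl member lies lower. Subtracting the 2-chlorophenyl member's reaction energy from the isopropoxy member's gives the energy of a formal exchange: the isopropoxy member's reaction forwards, the 2-chlorophenyl member's backwards. From B3LYP/def2-SVP to B3LYP-D3(BJ)/def2-SVP, -0.4 kcal/mol is the shift of the 2-chlorophenyl member's reaction energy and 0.0 kcal/mol that of the isopropoxy member's: the difference goes from +2.0 kcal/mol to +2.4 kcal/mol, a change of 0.4 kcal/mol. For 206 pairs from 148 reactions of the class, by size, reaction energies shift by 1.0 kcal/mol in the median and differences change by 0.7 kcal/mol; eight in ten differences change by no more than 1.4 kcal/mol; a lower member is named at B3LYP/def2-SVP in 144 pairs; at B3LYP-D3(BJ)/def2-SVP that member stays lower in 125, gives way in none, and the call is too close in 19; this pair was itself counted. For one more pair from the class, estimate the difference at B3LYP-D3(BJ)/def2-SVP by the one at B3LYP/def2-SVP; eight times out of ten the two lie within 1.4 kcal/mol; the ranking is kept in 125 of 144 ranked pairs; for a single reaction energy the median shift is 1.0 kcal/mol, above the difference's 0.7 kcal/mol yet under two times that; what is measured is the change of level, not the error of either level. Carried over unchanged, this pair's difference would be off by 0.4 kcal/mol, within the 1.4 kcal/mol allowed; and the 2-chlorophenyl member keeps the lower reaction energy from B3LYP/def2-SVP to B3LYP-D3(BJ)/def2-SVP.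

How often such an estimate holds was counted on some computed cases of the class; for further cases it may hold less often.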